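In `C1CC1[N+:1](=[CH2:2])[O-:8]` the nitrogen N1 bears a cyclopropyl group and a formal positive charge, O8 beside it carries the formal negative charge, and C2 is a methylene end joined to N1 by a double bond. In `N#C/[CH:6]=[CH:7]\C#N` each alkene carbon, C6 and C7, holds one cyano group and one hydrogen, and the two cyano groups stand cis across the double bond. The cyclopropyl group is attached to the middle atom of the dipole, between C2 and O8, whereas the cyano groups are attached directly to the two carbons that must react.

Two bonds form in the cycloaddition, C2-C6 and O8-C7. C2-N1 drops to a single bond, and C6-C7 drops to a single bond. Each product holds a ring of five atoms, with the cyclopropyl group on its nitrogen and a cyano group on each of two neighbouring ring carbons. The same atoms join on both paths, and the fork is one of name: exo and endo. The exo path is drawn as `C1CC1[N+:1](=[CH2:2])[O-:8].N#C/[CH:6]=[CH:7]\C#N>>N#C[C@@H:6]1[CH2:2][N:1](C2CC2)[O:8][C@@H:7]1C#N` and leads to `N#C[C@@H]1CN(C2CC2)O[C@@H]1C#N`. The endo path is drawn as `C1CC1[N+:1](=[CH2:2])[O-:8].N#C/[CH:6]=[CH:7]\C#N>>N#C[C@H:6]1[CH2:2][N:1](C2CC2)[O:8][C@H:7]1C#N` and leads to `N#C[C@@H]1ON(C2CC2)C[C@@H]1C#N`. The two drawn products are mirror images, but the hand shown is arbitrary, as each path gives both enantiomers.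

The forecaster reasoned that in the endo arrangement the cyano groups would lie close to the partial positive charge on nitrogen, which it mistakenly took to be developing (N1 starts with a formal positive charge and loses it as the ring forms). It reasoned that they could interact there through space with the pi system of the dipole, and that this attraction would favour endo. The forecaster expected that the same approach would bring the cyano group on C6 near the cyclopropyl group on N1, and that mild repulsion would arise there. It thought that the cyclopropyl group was small and could rotate out of contact. The forecaster argued that electronic energies would enhance the attraction. The forecaster expected that the endo path would have the lower barrier. The forecaster also guessed a size for the gap between the two barriers.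

Throughout, energies are given in electronic energy at ωB97M-V/def2-TZVP//B3LYP-D3(BJ)/def2-SVP in the gas phase and a barrier is counted from the separated molecules, unless something else is named. The blind forecast that the endo path would have the lower barrier holds: the barrier in electronic energy above the separated molecules at ωB97M-V/def2-TZVP//B3LYP-D3(BJ)/def2-SVP in the gas phase on the endo path, 6.3 kcal/mol, is lower than that on the exo path, 8.0 kcal/mol. On the size of the separation, the blind forecast of 1.5 kcal/mol for the gap by which the endo path would lie below the other, both barriers taken in electronic energy above the separated molecules at ωB97M-V/def2-TZVP//B3LYP-D3(BJ)/def2-SVP in the gas phase, came out 0.2 kcal/mol too small, which counts as a hit.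

For the two rival saddle points, the barrier in electronic energy above the separated molecules at ωB97M-V/def2-TZVP//B3LYP-D3(BJ)/def2-SVP in the gas phase of the exo path lies 1.7 kcal/mol above that of the endo path, and the endo path is favoured over the exo path, of the paths computed. At the product side, the reaction energy in electronic energy between the separate, relaxed molecules of the two sides at ωB97M-V/def2-TZVP//B3LYP-D3(BJ)/def2-SVP in the gas phase on the endo path, -31.6 kcal/mol, and that on the exo path, -31.6 kcal/mol, are about the same.

What, then, do the transition states themselves look like? Progress along the forming bonds needs a measure, and bond orders are Wiberg bond orders in the IAO basis, at B3LYP-D3(BJ)/def2-SVP. On position along each path, the transition state is central in both paths. Turning to the bonds that form, the two paths are about the same in the mean share of their change in bond order that the two forming bonds have made, the share of its change in bond order that C2-C6 has made and the share of its change in bond order that O8-C7 has made, all at the transition state. A separate question is the balance between the two forming bonds: the synchronicity at the endo transition state, 0.81, is smaller than that at the exo transition state, 0.88. Taking the endo structure on its own, at the endo transition state, O8-C7 is less advanced than C2-C6.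

A last view of the pair comes from the level that supplied the geometries: the barrier in electronic energy above the separated molecules at B3LYP-D3(BJ)/def2-SVP in the gas phase on the exo path, 3.9 kcal/mol, is higher than that on the endo path, 1.2 kcal/mol.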